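Here is the palladium step from our pyrazine series: `[Pd:2]([C@H:4]([CH2:5]c1c(nc(c(C(=O)N=C(N)N)n1)N)NCC=C)C(OC)=O)(<-[P:6](C(C)(C)C)(C(C)(C)C)C(C)(C)C)[Br:3]>>[PdH:2]<-1(<-[P:6](C(C)(C)C)(C(C)(C)C)C(C)(C)C)([Br:3])<-[CH:4](C(OC)=O)=[CH:5]1c1c(nc(c(n1)C(N=C(N)N)=O)N)NCC=C`. Start at the guanidine end of the drawing. The guanidine carbon links through a nitrogen to a carbonyl, and that carbonyl sits on a pyrazine ring. Walking around the ring, we pass an amino group, a ring nitrogen, an allylamino group, and then the ring carbon that carries C5. C5 holds H5 and is bonded to C4, which bears a methyl ester and reaches the metal, Pd2.

The drawing shows a beta-hydride elimination at palladium. In the starting complex Pd2 bears tri-tert-butylphosphine and bromide. Behind both geometries and energies stands OrbMol v2, which is a neural network potential. As drawn, Pd2-H5 forms, and C5-H5 breaks; C5 joins Pd2 as part of the bound alkene.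

The drawing leaves a few things open. Where does H5 sit before the step begins? The drawing omits it, but at the start H5 and C5 are already held by Pd2, an agostic contact. Which atoms face each other across Pd2? On Pd2, C4 lies opposite P6 at the start and the former H5 opposite Br3 at the end; forms with the ligands rearranged were not computed. How do the ester and the pyrazine lie on the alkene at the end? The bound alkene ends with its two groups on opposite sides of the double bond.

Now follow H5, the atom that travels. How far has it left C5 at the top of the barrier? In the starting form C5-H5 is 1.22 Å, at the top of the barrier 1.65 Å. How firmly does the metal hold it? Pd2-H5 is 1.53 Å at the top of the barrier and 1.51 Å in the final form. What does Pd2 do with the carbons meanwhile? In the starting form Pd2-C5 is 2.29 Å, at the top of the barrier 2.26 Å. At the top of the barrier Pd2-C4 reads 2.16 Å; it is 2.05 Å in the starting form and 2.31 Å in the final form. What becomes of the link between those carbons? C4-C5 comes to 1.41 Å at the top of the barrier, against 1.48 Å in the starting form and 1.37 Å in the final form. And what do the phosphine and the bromide do? Pd2-P6 moves from 2.39 Å through 2.33 Å at the top of the barrier to 2.28 Å. Pd2-Br3 comes to 2.54 Å at the top of the barrier, against 2.48 Å in the starting form and 2.58 Å in the final form. OrbMol v2 imitates ωB97M-V/def2-TZVPD, and a small network taught at this level on similar steps corrected the electronic energies.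

That brings us to the energies. Energies are gas-phase electronic energy, counted from the first minimum. The path passes over a saddle point 2.0 kcal/mol above the start. The path was traced from a single initial conformer. The second minimum sits 1.3 kcal/mol below the first. Only this step of the cycle was computed.

Please take care when you use these figures. One barrier of the step, forward or back, lies near the method's error. Electronic energies contain no zero-point energy, and a hydrogen moves in this step.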